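Which of the two ways of adding the azide `COCN=[N+]=[N-]` to the alkene `C=C(C)CC` has the lower barrier, and what sets their transition states apart?

The labelled azide is `COC[N:8]=[N+:4]=[N-:5]`. N8 carries the methoxymethyl group, N4 is the middle nitrogen of the chain with a formal positive charge, and N5 is the bare terminal nitrogen with a formal negative charge. The labelled alkene is `CC[C:1](C)=[CH2:7]`. C1 carries a methyl and an ethyl group, and C7 is a methylene end with two hydrogens. The azide has two ends and the alkene has two ends, so two orientations can be drawn.

On the substituted carbon at substituted nitrogen path, N8-C1 and N5-C7 form, and the product is `CC[C@@:1]1(C)[CH2:7][N:5]=[N:4][N:8]1COC`. On the substituted carbon at terminal nitrogen path, N8-C7 and N5-C1 form, and the product is `CC[C@@:1]1(C)[CH2:7][N:8](COC)[N:4]=[N:5]1`. On each path two bonds form, and the reacting atoms make a ring of five atoms at the transition state. On each path C1-C7 drops to a single bond, and so does N8-N4. In the product of the substituted carbon at substituted nitrogen path, C1 is bonded to N8, which keeps its methoxymethyl group. In the product of the other path, C1 is bonded to the bare N5.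

One would expect the alkene to act as the donor and the azide as the acceptor. The forecaster reasoned that the strongest orbital interaction should join the most electron-rich carbon of the donor to the most electron-poor terminus of the acceptor. The forecaster judged that C7 would be that carbon as the unsubstituted end of the alkene. The forecaster assumed that the methoxymethyl group on N8 would push electron density toward N8 and leave N5 as the electrophilic end. The forecaster expected that N5-C7 would be the dominant bond and that C1 would then close onto N8. The reverse orientation should suffer from mismatched charge development and lie higher. The forecaster expected that the substituted carbon at substituted nitrogen path would have the lower barrier and guessed a size for the gap.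

Barriers are counted from the separated molecules; unless something else is named they are given in electronic energy, in the gas phase, at ωB97M-V/def2-TZVP//B3LYP-D3(BJ)/def2-SVP. Concerning the sense of the addition, the blind forecast that the substituted carbon at substituted nitrogen path would have the lower barrier holds: the barrier in electronic energy above the separated molecules at ωB97M-V/def2-TZVP//B3LYP-D3(BJ)/def2-SVP in the gas phase on the substituted carbon at terminal nitrogen path, 21.9 kcal/mol, is higher than that on the substituted carbon at substituted nitrogen path, 20.8 kcal/mol. The blind forecast of 2.5 kcal/mol for the gap by which the substituted carbon at substituted nitrogen path would lie below the other, both barriers taken in electronic energy above the separated molecules at ωB97M-V/def2-TZVP//B3LYP-D3(BJ)/def2-SVP in the gas phase, came out 1.4 kcal/mol too large, which counts as a hit.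

Both transition states are measured from the same pair of separated molecules. In the calculation, the barrier in electronic energy above the separated molecules at ωB97M-V/def2-TZVP//B3LYP-D3(BJ)/def2-SVP in the gas phase of the substituted carbon at substituted nitrogen path lies 1.1 kcal/mol below that of the substituted carbon at terminal nitrogen path. The substituted carbon at substituted nitrogen path is favoured over the substituted carbon at terminal nitrogen path, of the paths computed.

What separates the two transition states is the next question. By bond order is meant the Wiberg bond order in the IAO basis, by charge the IAO charge, at B3LYP-D3(BJ)/def2-SVP. The transition state is early in both paths. The two paths are about the same in the mean share of their change in bond order that the two forming bonds have made and the charge on N5, all at the transition state. A further measure at each saddle point is its synchronicity. At these two structures, the synchronicity at the transition state of the substituted carbon at terminal nitrogen path, 0.97, is larger than that at the transition state of the substituted carbon at substituted nitrogen path, 0.87.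

The charges on N8, C1 and C7 come next. The calculation has a charge of -0.25 e on N8 at the transition state of the substituted carbon at substituted nitrogen path, a charge of 0.08 e on C1 and a charge of -0.31 e on C7. The other orientation brings a charge of -0.23 e on N8 at the transition state of the substituted carbon at terminal nitrogen path, a charge of 0.03 e on C1 and a charge of -0.25 e on C7.

The two products come next. The reaction energy in electronic energy between the separate, relaxed molecules of the two sides at ωB97M-V/def2-TZVP//B3LYP-D3(BJ)/def2-SVP in the gas phase on the substituted carbon at substituted nitrogen path, -32.2 kcal/mol, is higher than that on the substituted carbon at terminal nitrogen path, -33.5 kcal/mol.

One further pair of barriers completes the answer. The barrier in electronic energy above the separated molecules at B3LYP-D3(BJ)/def2-SVP in the gas phase on the substituted carbon at terminal nitrogen path, 15.3 kcal/mol, is higher than that on the substituted carbon at substituted nitrogen path, 13.7 kcal/mol.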